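`CCC[C:8]#[N+:3][S-:7].C[C:2](C=O)=[CH2:9]`

Two bonds to make, C8-C9 and S7-C2, in this reaction: `CCC[C:8]#[N+:3][S-:7].C[C:2](C=O)=[CH2:9]>>CCC[C:8]1=[N:3][S:7][C@@:2](C)(C=O)[CH2:9]1`. C8-C9 joins the nitrile carbon to the methylene end of the alkene, and S7-C2 joins the terminal sulfur to the substituted alkene carbon. Nothing breaks outright. C8-N3 goes from the triple bond drawn on the left to the double bond drawn on the right, and C9-C2 drops to a single bond.

Reading the left side atom by atom. In `CCC[C:8]#[N+:3][S-:7]` a propyl group sits on C8, C8 is triply bonded to N3, N3 carries the formal plus charge and S7 carries the formal minus charge. In `C[C:2](C=O)=[CH2:9]` C2 bears a methyl group and a formyl group and is doubly bonded to C9.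

The product `CCC[C:8]1=[N:3][S:7][C@@:2](C)(C=O)[CH2:9]1` has a five-membered ring holding one sulfur, one nitrogen and three carbons. Going round it: C8, N3, S7, C2, C9 and back to C8. The propyl group stays on C8, and the methyl and formyl groups both stay on C2, which is a stereocentre as drawn. Both formal charges are gone from the right side.

The step drawn here, read from left to right, is a 1,3-dipolar cycloaddition of a nitrile sulfide to an alkene.

Note to self, what I want from the path. Where along it does the transition state lie? How high is the barrier? Do the two new bonds change together or one after the other? Is there a stop on the way between the two ends?

Conventions for everything below: energies are given in electronic energy at B3LYP-D3(BJ)/def2-SVP in the gas phase, unless something else is named, and a barrier is counted from the complex of the two partners. Also, the bond orders are of Wiberg's kind, in the IAO basis and the charges are IAO charges.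

The things to watch are the two distances, C8-C9 and S7-C2, with their bond orders. Take a look at where the atoms stand close to the reactant end of the stretch. 2% into the stretch of the path in which the bonds change, the electronic energy at B3LYP-D3(BJ)/def2-SVP in the gas phase stands at 7.1 kcal/mol above the complex of the two partners; C8-C9 is 2.62 Å long (bond order 0.07), S7-C2 is 3.11 Å long (0.04).

Now on to the top of the climb, and the first question. In the calculation, the transition state lies at 28% of the stretch of the path in which the bonds change. Judged by how far the bond changes have come, the transition state is early.

For the height, the climb comes out as a barrier of 10.2 kcal/mol in electronic energy above the complex of the two partners at B3LYP-D3(BJ)/def2-SVP in the gas phase. Right beside it goes a barrier of 13.9 kcal/mol in electronic energy above the complex of the two partners at ωB97M-V/def2-TZVP//B3LYP-D3(BJ)/def2-SVP in the gas phase.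

Next, the question of the sequence of the two new bonds. Along the path C8-C9 changes before S7-C2. In numbers, C8-C9 reaches half of its change at 40% of the stretch of the path in which the bonds change, and S7-C2 reaches half of its change at 57% of that stretch.

And the stop on the way? The path has a single stage.

Now over to the far side of the saddle, with the same two distances in view, the sulfur-carbon one in particular. 76% into the stretch of the path in which the bonds change, the electronic energy at B3LYP-D3(BJ)/def2-SVP in the gas phase stands at 14.6 kcal/mol below the complex of the two partners; C8-C9 is 1.56 Å long (bond order 0.93), S7-C2 is 2.43 Å long (0.61).

The point at 76% of that stretch is not the path's end: its energy stands 18.5 kcal/mol above the minimum at the product end of the path. The step as a whole has a reaction energy of -33.1 kcal/mol in electronic energy between the minima at the two ends of the path at B3LYP-D3(BJ)/def2-SVP in the gas phase. B3LYP-D3(BJ)/def2-SVP puts this step's reaction energy too high: on the same geometries ωB97M-V/def2-TZVP gives -41.9 kcal/mol.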